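Here is the problem as it is set. Two molecules, `CC(C)=N` and `[H]/N=C(/C)N`, join to one product, `C=C(C)NNC(C)N`, in the step `C[C:2](=[NH:3])[CH3:6].[H]/[N:1]=[C:4](/C)N>>C[C:2]([NH:3][NH:1][CH:4](C)N)=[CH2:6]`. How high is the barrier, and what is the reaction energy? The convention for the answer: barriers are counted from the separate reactants, each as the data set optimised it on its own; unless something else is named they are given in electronic energy, in the gas phase, at B3LYP-D3/TZVP. Bond orders and charges are ours, at B3LYP-D3(BJ)/def2-SVP on the geometries of the RGD1 data set; the energies are that set's own, at B3LYP-D3/TZVP; the set assigned the saddle point to this reaction with a trained classifier, and it reports no path followed from it at a DFT level.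

Now the solution, and you begin with the drawings alone. What must change? In the reactant `C[C:2](=[NH:3])[CH3:6]` the hydrogen H6 is bonded to the methyl carbon C6, which is bonded to C2, and C2 is double-bonded to N3. In the reactant `[H]/[N:1]=[C:4](/C)N` the nitrogen N1 is double-bonded to C4, and C4 also carries a methyl group and an amino group. In the product the former H6 is bonded to C4, so C4-H6 forms and C6-H6 breaks. N1-N3 forms as well, and it joins the two molecules. C6-C2 rises to a double bond, C2-N3 drops to a single bond, and C4-N1 drops to a single bond. Count the reacting atoms round: C6, H6, C4, N1, N3, C2. That makes a ring of six atoms at the transition state.

How high should you set the barrier from the structures alone? The forecaster reasoned that the amino group on the second molecule feeds electron density into the carbon-nitrogen double bond and dulls its appetite for a hydrogen. It reasoned that the methyl hydrogen of an imine is given up reluctantly. The forecaster thought the new nitrogen-nitrogen bond weak and expected the product to lie above the reactants. From that it inferred that the transition state should be late and high.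

The calculation gives a barrier of 63.4 kcal/mol in electronic energy at B3LYP-D3/TZVP in the gas phase (above the separate reactants, each as the data set optimised it on its own). On the height: the blind forecast of 42.0 kcal/mol for the barrier in electronic energy at B3LYP-D3/TZVP in the gas phase (above the separate reactants, each as the data set optimised it on its own) lies 21.4 kcal/mol under the calculated value. For the two sides the calculation gives a reaction energy of 24.0 kcal/mol in electronic energy at B3LYP-D3/TZVP in the gas phase (between the molecules of the two sides, each as the data set optimised it on its own). For the way back you have a reverse barrier in electronic energy at B3LYP-D3/TZVP in the gas phase (above the product as the data set optimised it on its own) that comes to 39.3 kcal/mol.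

Where does the hydrogen sit at the saddle point? The forecaster pictured H6 about evenly placed between its two carbons and expected it to be slightly closer to C6. For the two nitrogen atoms it expected a short contact, and it argued that two small atoms in a compact six-membered ring should come close while the distance would remain beyond that of a finished single bond.

The geometry of the calculation has C4-H6 at 1.23 Å and N1-N3 at 2.02 Å and C6-H6 at 1.58 Å at the transition state. H6 sits closer to C4, so the guess that it would be slightly closer to C6 does not hold. On the new bond to hydrogen: the forecast of 1.42 Å for C4-H6 is 0.19 Å longer than the calculated value. On the contact between the nitrogen atoms: the forecast of 1.95 Å for N1-N3 is 0.07 Å shorter than the calculated value and counts as a hit.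

How far has each bond changed? One word on definitions before that: bond orders are Wiberg bond orders in the IAO basis and charges are IAO charges, at B3LYP-D3(BJ)/def2-SVP on the data set's geometries. For the hydrogen transfer, C6-H6 stands at 69% of its change in bond order at the transition state, and C4-H6 stands at 66% of its change in bond order. For the bond that joins the molecules, N1-N3 stands at 47% of its change in bond order. Setting the two new bonds side by side, the bond order of C4-H6 at the transition state, 0.60, is larger than that of N1-N3, 0.48. What kind of transition state is it on that count? By the calculation, this is a late transition state.

Answer: a barrier of 63.4 kcal/mol in electronic energy at B3LYP-D3/TZVP in the gas phase (above the separate reactants, each as the data set optimised it on its own); a reaction energy of 24.0 kcal/mol in electronic energy at B3LYP-D3/TZVP in the gas phase (between the molecules of the two sides, each as the data set optimised it on its own).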